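`CC[C:7]#[N+:9][N-:3]C.CO[C:8](C)=[CH2:1]`

Groups first: ethyl on C7 and methyl on N3 in `CC[C:7]#[N+:9][N-:3]C`; methyl and methoxy both on C8 in `CO[C:8](C)=[CH2:1]`, with C1 a methylene end. Drawn product: `CC[C:7]1=[N:9][N:3](C)[CH2:1][C@:8]1(C)OC`. As drawn, from left to right, this step is a 1,3-dipolar cycloaddition of a nitrile imine to an alkene. In the nitrile imine, N9 stands between C7 and N3, with a formal plus on N9 and a formal minus on N3, and the molecule as a whole is neutral. The alkene is an enol ether: the double bond lies between C8 and C1, and the methoxy oxygen is attached directly at C8. Two bonds form: C7-C8 links the ethyl-bearing carbon to the carbon carrying methoxy, and N3-C1 links the methylated nitrogen to the methylene end. C8-C1 drops to a single bond. C7-N9 is drawn triple on the left and double on the right, and the product carries no formal charges. The product has a five-membered ring made of C7, N9, N3, C1 and C8. C8 is a stereocentre there, drawn as one configuration, and its four neighbours are C7, C1, the methyl carbon and the methoxy oxygen. The structures are the gas-phase ones throughout, and a solvent model is laid on them in single-point calculations; as its zero a barrier has the separated molecules; the barriers told here are electronic energies, all at B3LYP-D3(BJ)/def2-SVP. From the gas phase to a conductor-like polarizable continuum model of acetonitrile this step's barrier goes from 7.2 kcal/mol to 9.8 kcal/mol, a shift of +2.6 kcal/mol with the change of medium. Looking at all 217 counted steps of this class, the median shift of the barrier is +2.2 kcal/mol; eight of ten lie between +1.4 kcal/mol and +3.0 kcal/mol; this step is one of the counted; it lies within that span. Turning to a further step of this class, the barrier in the conductor-like model of acetonitrile is estimated as the one in the gas phase plus 2.2 kcal/mol; the margin on that is 0.8 kcal/mol, the span's greatest distance from the median; the margin is as wide as the shift scatters in the class and says nothing of a model's accuracy. Taking this step as the case, 7.2 kcal/mol plus 2.2 kcal/mol is 9.4 kcal/mol, beside 9.8 kcal/mol computed in the conductor-like model of acetonitrile; the gap, 0.4 kcal/mol, lies inside the margin; had nothing been added, 2.6 kcal/mol would lie between the two.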